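`[CH:2]#[N+:5][O-:4].c1coc([CH:6]=[S:9])n1>>c1coc([C@@H:6]2[O:4][N:5]=[CH:2][S:9]2)n1`

`C[C:2]#[N+:5][O-:4].c1coc([CH:6]=[S:9])n1>>C[C:2]1=[N:5][O:4][C@@H:6](c2ncco2)[S:9]1`

Read from left to right, both reactions drawn here are of one class: each is a 1,3-dipolar cycloaddition of a nitrile oxide to a thiocarbonyl group.

The single change between the two structures is the group on C2: the hydrogen member carries a hydrogen atom there, the methyl member a methyl group. C2 is an atom that gains a bond in the reaction, and the changed group stands directly on it. In each member the nitrile oxide is a chain of three atoms, C2, N5 and O4, drawn with a triple bond C2-N5, a positive charge on N5 and a negative charge on O4. The partner is the same molecule in both members: a thioaldehyde in which C6 bears a hydrogen atom, is doubly bonded to S9 and is attached to the ring carbon between the oxygen and the nitrogen of an oxazole ring. In both reactions two bonds form, C2-S9 and O4-C6, and no bond is drawn as breaking. S9-C6 drops to a single bond, and C2-N5 is a double bond in the product. Each product is a neutral ring of five atoms, C2, N5, O4, C6 and S9, with the oxazole ring and a hydrogen atom on the stereocentre C6.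

Each structure is the one optimised at B3LYP-D3(BJ)/def2-SVP, whatever the level of its energy; the kind of energy and the medium stay the same throughout: electronic energy, in the gas phase; which barrier is the lower is said only for gaps over 1.0 kcal/mol; the zero of both barriers is the separated molecules.

The hydrogen member's barrier stands at 6.9 kcal/mol and the methyl member's at 5.4 kcal/mol at M06-2X/def2-TZVP: the methyl member has the lower barrier, by 1.5 kcal/mol.

At ωB97M-V/def2-TZVP, the hydrogen member has a barrier of 5.2 kcal/mol and the methyl member one of 2.7 kcal/mol: the two lie 2.5 kcal/mol apart, and the methyl member has the lower barrier.

With the change of level the hydrogen member's barrier moves by -1.7 kcal/mol and the methyl member's by -2.7 kcal/mol; with its sign, as the methyl member's barrier less the hydrogen member's, the gap reads -1.5 kcal/mol and then -2.5 kcal/mol: a move of 1.0 kcal/mol.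

Among 50 counted pairs that 46 reactions of the class form, the median size of a barrier's move is 2.2 kcal/mol, that of a gap's move 0.3 kcal/mol; 0.7 kcal/mol or less is the move of eight gaps in ten; of the 31 pairs whose gap is called at M06-2X/def2-TZVP, the order at ωB97M-V/def2-TZVP is the same in 31, the reverse in none and too close to call in none; the count takes in this pair too.

Turning to a further pair of the class, carry the gap over from M06-2X/def2-TZVP to ωB97M-V/def2-TZVP unchanged and allow 0.7 kcal/mol, which covers eight cases of ten; a single barrier is another matter: its median move, 2.2 kcal/mol, is at least twice the gap's, 0.3 kcal/mol; what is counted is what the change of level does to a pair's gap, not the error of either level.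

The gap of this pair moves by 1.0 kcal/mol, which lies beyond the 0.7 kcal/mol that covers eight cases of ten; and the order stands: the lower barrier is the methyl member's at M06-2X/def2-TZVP and at ωB97M-V/def2-TZVP.

How often such an estimate holds was counted on some computed cases of the class; for further cases it may hold less often.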